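`CC[C:6](C)=[C:3]=O.CC[C:4](C)=[C:1]=O`

The bonds at stake are C6-C1, C3-C4, C6-C3 and C4-C1, in this reaction: `CC[C:6](C)=[C:3]=O.CC[C:4](C)=[C:1]=O>>CC[C@@:6]1(C)[C:3](=O)[C@:4](C)(CC)[C:1]1=O`.

The step drawn here, read from left to right, is a [2+2] cycloaddition of two ketenes to a cyclobutane-1,3-dione.

What are the two molecules? Both are one and the same ketene, `CCC(C)=C=O`, drawn twice with different labels. One copy, `CC[C:6](C)=[C:3]=O`, holds C6 and C3: C6 carries a methyl group and an ethyl group and is double-bonded to C3, and C3 is double-bonded to an oxygen atom. The other copy, `CC[C:4](C)=[C:1]=O`, holds C4 and C1: C4 carries a methyl group and an ethyl group and is double-bonded to C1, and C1 is double-bonded to its own oxygen atom. None of the four labelled carbons bears a hydrogen.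

Which bonds are made? C6-C1 forms, and C3-C4 forms. Each new bond joins the carbon with the two alkyl groups in one ketene to the carbon with the oxygen atom in the other ketene.

What becomes of the double bonds between the carbons? C6-C3 drops to a single bond, and C4-C1 drops to a single bond. The carbon-oxygen double bonds at C3 and C1 stand on both sides of the reaction as drawn. Two bonds form, and nothing breaks.

What is new in the product, `CC[C@@:6]1(C)[C:3](=O)[C@:4](C)(CC)[C:1]1=O`? It holds a four-membered carbon ring, in the order C6, C3, C4, C1. C3 and C1 are now ketone carbons. C6 and C4 are now quaternary ring carbons, each with its methyl group and its ethyl group, and both are drawn with a defined configuration.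

On geometries from B3LYP-D3(BJ)/def2-SVP throughout: electronic energies in the gas phase, with barriers from the separated molecules.

+4.1 kcal/mol: by so much this step's barrier moves from B3LYP-D3(BJ)/def2-SVP, 14.3 kcal/mol, to B3LYP-D3(BJ)/def2-TZVP, 18.4 kcal/mol. In its class, 99 steps computed alike, the same change comes to +3.0 kcal/mol in the median and to between +1.7 kcal/mol and +4.0 kcal/mol in eight of ten: this step lies over the upper end of that span. The barrier at B3LYP-D3(BJ)/def2-SVP with the class's median added came within 1.3 kcal/mol of the barrier at B3LYP-D3(BJ)/def2-TZVP in eight of ten or more of these steps: allow for as much on a next step of the class. On this step itself 14.3 kcal/mol with the median added gives 17.3 kcal/mol, 1.1 kcal/mol from the 18.4 kcal/mol at B3LYP-D3(BJ)/def2-TZVP: within that allowance.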